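`[F:5][C:8][F:1].CC(C)(c1ccc(C(F)(F)F)cc1)[C:6]#[CH:9]`

C8 carries the two fluorine atoms F5 and F1 and nothing else. C6 and C9 are the two carbons of the triple bond: C9 carries the terminal hydrogen, and C6 is joined to a quaternary carbon that holds two methyl groups and a benzene ring with a trifluoromethyl group para to that carbon. The reaction as drawn is `[F:5][C:8][F:1].CC(C)(c1ccc(C(F)(F)F)cc1)[C:6]#[CH:9]>>CC(C)(c1ccc(C(F)(F)F)cc1)[C:6]1=[CH:9][C@@:8]1([F:5])[F:1]`. As drawn, from left to right, this step is an addition of a singlet carbene to an alkyne (a cyclopropene forms). Two bonds form, C8-C9 and C8-C6, and C9-C6, drawn triple on the left, is drawn double on the right.

The forecaster reasoned that the lone pairs of F5 and F1 would donate into the empty p orbital of C8. That should leave C8 a stabilised, electrophilic carbene centre that would need a barrier to add. The forecaster judged the height of that barrier from this picture of a stabilised carbene adding to an alkyl-substituted triple bond. The forecaster mistakenly held that an electrophilic C8 should favour the carbon that best supports positive charge, and judged that carbon to be C6; by the usual rule an electrophile bonds to the other carbon, leaving the charge where it is best supported. The forecaster concluded that C8-C6 would change before C8-C9, in one downhill motion with no intermediate. The forecaster reasoned that so strongly exothermic a step should have an early transition state, with long forming bonds and the triple bond still largely intact.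

What remains is to follow C8, C9 and C6 along the path. Unless something else is named, an energy here is an electronic energy at B3LYP-D3(BJ)/def2-SVP in the gas phase, and a barrier is counted from the complex of the two partners. The bond orders are of Wiberg's kind, in the IAO basis. Between these three atoms the calculation finds that at 27% of the stretch of the path in which the bonds change the electronic energy at B3LYP-D3(BJ)/def2-SVP in the gas phase is 7.3 kcal/mol above the complex of the two partners, with C8-C9 at 2.65 Å (bond order 0.20), C8-C6 at 2.18 Å (0.22).

Where does the transition state lie? The transition state lies at 39% of the stretch of the path in which the bonds change. The blind forecast that the transition state would be early holds: judged by how far the bond changes have come at the transition state, 37% on average (under 40% early, over 60% late), the transition state is early; the per cent of the stretch says where it lies on the way, which is another measure.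

How high is the climb to it? For this climb the calculation gives a 14.6 kcal/mol barrier in electronic energy above the complex of the two partners at ωB97M-V/def2-TZVP//B3LYP-D3(BJ)/def2-SVP in the gas phase. Beside it stands an 8.8 kcal/mol barrier in electronic energy above the complex of the two partners at B3LYP-D3(BJ)/def2-SVP in the gas phase. The blind forecast of 14.0 kcal/mol for the barrier in electronic energy above the complex of the two partners at B3LYP-D3(BJ)/def2-SVP in the gas phase came out 5.2 kcal/mol too high.

Attention now turns to the ring bonds C8-C6 and C8-C9. C8-C6 is half changed at 43% of the stretch of the path in which the bonds change, and C8-C9 is half changed at 50% of that stretch. As for the sequence of these two bonds, the blind forecast that C8-C6 would change before C8-C9 along the path has the numbers leaning in its favour: they put C8-C6 ahead, though not by enough on every measure for a firm call. Regarding the profile as a whole, the forecast that the path would run in one stage holds: the path runs in one stage.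

Returning to C8, C9 and C6, one finds that at 96% of the stretch of the path in which the bonds change the electronic energy at B3LYP-D3(BJ)/def2-SVP in the gas phase is 23.0 kcal/mol below the complex of the two partners, with C8-C9 at 1.74 Å (bond order 0.85), C8-C6 at 1.41 Å (1.05). At 96% of that stretch the path is not yet at its end: the energy there lies 30.6 kcal/mol above the minimum at the product end of the path. The step has a reaction energy of -53.6 kcal/mol in electronic energy between the minima at the two ends of the path at B3LYP-D3(BJ)/def2-SVP in the gas phase. B3LYP-D3(BJ)/def2-SVP puts this step's reaction energy too low: on the same geometries ωB97M-V/def2-TZVP gives -47.4 kcal/mol.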